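Notes to self on one step. The forecaster could see the structures, the bonds that change, the level and the medium; it could see no number from the calculation. What anyone gets on the page is this: `c1co[c:9]([C:8](=[O:5])[N-:6][Br:7])c1>>c1co[c:9]([N:6]=[C:8]=[O:5])c1.[Br-:7]`. The step drawn here, read from left to right, is a Hofmann rearrangement of an N-haloamide anion to an isocyanate and a halide ion.

Read the left side slowly. A five-membered ring with one oxygen carries a carbonyl group, the carbonyl carbon bears a nitrogen with a formal negative charge, and that nitrogen carries a bromine. The ring carbon in the link is C9, the carbonyl carbon is C8 with its oxygen O5, the nitrogen is N6 and the bromine is Br7. On the right, C9 is bonded straight to N6, N6 is double-bonded to C8, C8 is double-bonded to O5, and Br7 is a free bromide ion. So three drawn bonds matter: C9-N6 forms, C9-C8 breaks and N6-Br7 breaks.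

From there the forecaster pictured one coupled motion, with C9 swinging across from C8 to N6 through a bridged arrangement and Br7 departing. It reasoned that the migrating carbon would carry partial positive character, and that the ring oxygen could donate toward it. The forecaster argued that the ring should therefore migrate readily. The forecaster reasoned that negative charge would pass to the departing bromide, and that the medium should stabilise that ion well. The forecaster judged that these features should ease the barrier. On geometry, the forecaster expected N6-Br7 to have stretched a good deal, since bromide loss should be the leading motion. It pictured C9 bridging roughly midway between C8 and N6, with C9-C8 partly broken. The forecaster concluded that the transition state should be central between reactant and product.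

Now the calculation. The path has a single stage, and the saddle point carries a single imaginary frequency of 416i cm-1. That mode is worth a look for the atoms it moves: of the stretching of the three forming and breaking bonds in the imaginary mode, C9-N6 makes up 56%; of the stretching of the three forming and breaking bonds in the imaginary mode, N6-Br7 makes up 44%; of the stretching of the three forming and breaking bonds in the imaginary mode, C9-C8 makes up 1%.

Take the distances one at a time, starting at the carbonyl carbon. The path opens with C9-C8 measuring 1.50 Å at the reactant end of the path and reaches C9-C8 measuring 1.54 Å at the transition state. The forecast of 1.85 Å for C9-C8 is 0.31 Å longer than the calculated value. Next, the bond to bromine runs from N6-Br7 measuring 1.93 Å at the reactant end of the path to N6-Br7 measuring 2.50 Å at the transition state. The forecast of 2.40 Å for N6-Br7 is 0.10 Å shorter than the calculated value and counts as a hit. The new link shows C9-N6 measuring 1.89 Å, and the path ends with C9-N6 measuring 1.36 Å at the product end of the path.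

Distances alone leave the look of the saddle point open, so on to bonding. The charges are IAO charges and the bond orders are of Wiberg's kind, in the IAO basis, at B3LYP-D3(BJ)/ma-def2-SVP (with p functions on hydrogen). Around C8, the structure shows a C8-N6 bond order of 1.57 at the transition state and an O5-C8 bond order of 1.55. The bond order of N6-Br7 at the transition state, 0.36, is smaller than that of C9-C8, 0.78. How far has each bond come? C9-N6 stands at 33% of its change in bond order at the transition state, C9-C8 stands at 21% of its change in bond order, and N6-Br7 stands at 62% of its change in bond order. At the transition state, C9-N6 is less advanced than N6-Br7, and at the transition state, N6-Br7 is further along than C9-C8. On average the three forming and breaking bonds stand at 39% of their change in bond order at the transition state, and the structure has a synchronicity of 0.70 at the transition state. The blind forecast that the transition state would be central does not hold: the transition state is early.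

Two energies remain: the one for the whole step, and the climb. Barriers are counted from the reactant at its lowest located minimum; the geometries were optimised in that medium too; unless something else is named they are given in electronic energy, in a conductor-like polarizable continuum model of water, at ωB97M-V/def2-TZVP//B3LYP-D3(BJ)/ma-def2-SVP (with p functions on hydrogen). For the whole step, the calculation gives a reaction energy of -35.1 kcal/mol in electronic energy between the separate, relaxed molecules of the two sides at ωB97M-V/def2-TZVP//B3LYP-D3(BJ)/ma-def2-SVP (with p functions on hydrogen) in a conductor-like polarizable continuum model of water. And the climb? On the geometries optimised at B3LYP-D3(BJ)/ma-def2-SVP (with p functions on hydrogen), the saddle point's and those of the minima on both sides, the barrier in electronic energy above the reactant at its lowest located minimum in a conductor-like polarizable continuum model of water comes to 15.3 kcal/mol at B3LYP-D3(BJ)/ma-def2-SVP (with p functions on hydrogen), 14.8 kcal/mol at B3LYP-D3(BJ)/def2-TZVP, 20.6 kcal/mol at M06-2X/def2-TZVP, 19.6 kcal/mol at ωB97X-D/def2-TZVP and 20.9 kcal/mol at ωB97M-V/def2-TZVP. The blind forecast of 21.0 kcal/mol for the barrier in electronic energy above the reactant at its lowest located minimum at ωB97M-V/def2-TZVP//B3LYP-D3(BJ)/ma-def2-SVP (with p functions on hydrogen) in a conductor-like polarizable continuum model of water lies 0.1 kcal/mol over the calculated value and counts as a hit.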